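The reactant end of the path holds the two molecules of the reaction as drawn, `C/[N+:1]([CH2-:4])=[CH:8]/[C:3](C)=[O:6].FC(F)(F)OC[C:9]#[CH:7]>>C[N:1]1[CH2:4][C:9](COC(F)(F)F)=[CH:7][C@@H:8]1[C:3](C)=[O:6]`. The step drawn here, read from left to right, is a 1,3-dipolar cycloaddition of an azomethine ylide to an alkyne.

One partner, `[CH2-:4]/[N+:1](C)=[CH:8]\[C:3](C)=[O:6]`, has a central nitrogen, N1, which carries a methyl group and a formal positive charge. N1 is bonded to the methylene end C4, which carries the formal negative charge, and by a double bond to C8. C8 holds one hydrogen and the carbon C3 of a carbonyl group, whose oxygen is O6 and whose other substituent is a methyl group. The other partner, `[CH:7]#[C:9]COC(F)(F)F`, is a terminal alkyne: C7 bears one hydrogen and is joined by a triple bond to C9, and C9 bears a methylene group linked through oxygen to a trifluoromethyl group. Two bonds must form, C8-C7 and C4-C9. Each of them links a carbon of the unit C4, N1, C8 to a carbon of the triple bond. The drawn product holds a five-membered ring with one nitrogen in it. Its ring atoms run N1, C4, C9, C7, C8, and C7-C9 is drawn there as a double bond. N1 is neutral in the product, with three single bonds, and C8 is a stereocentre. The carbonyl group and the side chain on C9 stay outside the ring.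

The setting, unless another is named: electronic energy, B3LYP-D3(BJ)/def2-SVP, the gas phase, with a barrier measured from the complex of the two partners. Throughout, bond orders are Wiberg bond orders in the IAO basis and charges are IAO charges. The pairs of atoms to watch along the path are C8 with C7 and C4 with C9. 1% of the way along the stretch of the path in which the bonds change, the electronic energy at B3LYP-D3(BJ)/def2-SVP in the gas phase lies 5.1 kcal/mol above the complex of the two partners; C8-C7 measures 2.80 Å (bond order 0.05), C4-C9 measures 2.85 Å (0.05).

Where does the transition state lie? The transition state comes at 35% of the stretch of the path in which the bonds change. How far have the bond changes come at that point? Judged by how far the bond changes have come at the transition state, 23% on average (under 40% early, over 60% late), the transition state is early; the per cent of the stretch says where it lies on the way, which is another measure. In the transition state, the carbonyl group C3-O6 is s-cis to the reacting N1-C8 double bond. How high does it stand? The climb comes out as a barrier of 9.3 kcal/mol at B3LYP-D3(BJ)/def2-SVP in the gas phase, in electronic energy, above the complex of the two partners. Beside it stands a barrier of 10.3 kcal/mol at ωB97M-V/def2-TZVP//B3LYP-D3(BJ)/def2-SVP in the gas phase, in electronic energy, above the complex of the two partners. The path runs in one stage.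

Past the transition state, the same pairs, C8 with C7 and C4 with C9, remain the atoms to look at. 76% of the way along the stretch of the path in which the bonds change, the electronic energy at B3LYP-D3(BJ)/def2-SVP in the gas phase lies 18.9 kcal/mol below the complex of the two partners; C8-C7 measures 2.01 Å (bond order 0.68), C4-C9 measures 1.74 Å (0.85). At 76% of that stretch the path is not yet at its end: the energy there lies 37.5 kcal/mol above the minimum at the product end of the path. Over the whole path the calculation gives a reaction energy of -56.4 kcal/mol at B3LYP-D3(BJ)/def2-SVP in the gas phase, in electronic energy, between the minima at the two ends of the path.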